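`COC[C:6](=[CH2:5])[CH2:4][O:7][C:3](SC)=[S:8]>>COC[C:6]([CH2:5][S:8][C:3](SC)=[O:7])=[CH2:4]`

`CS[C:3]([O:7][CH2:4][C:6](c1ccco1)=[CH2:5])=[S:8]>>CS[C:3](=[O:7])[S:8][CH2:5][C:6](c1ccco1)=[CH2:4]`

Each of the two reactions drawn here, read from left to right, is a [3,3] rearrangement of an O-allylic thiono compound to the S-allylic thiolo compound, drawn as one step.

In both the methoxymethyl member and the 2-furyl member, the same six atoms react and carry the same labels. C3 bears a methylsulfanyl group and is joined to S8 by a double bond and to O7 by a single bond. O7 is bonded to the methylene carbon C4, C4 is bonded to C6, and C6 is double-bonded to the terminal methylene carbon C5. These atoms make up a chain with S8 and C5 at its ends. In the reaction, S8-C5 forms and O7-C4 breaks. In the same step, C3-O7 rises to a double bond, S8-C3 drops to a single bond, C4-C6 rises to a double bond and C6-C5 drops to a single bond.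

The one group that is changed stands on C6. The methoxymethyl member has a methylene carbon bearing a methoxy group there; the 2-furyl member has a five-membered ring containing one oxygen atom, attached through the ring carbon next to that oxygen. C6 keeps the same three neighbours from reactant to product and stands next to C4 and C5, the two carbons at which a bond breaks and a bond forms. Each product has C3 as a carbonyl carbon bonded to O7, S8 and the methylsulfanyl group, with S8 bonded to C5 and a terminal double bond between C6 and C4.

At 1.0 kcal/mol or less a gap counts as too close to call; both members' barriers are counted from the reactant at its lowest located minimum; the energies in both media rest on the geometries optimised in the gas phase; the numbers compared are electronic energies at B3LYP-D3(BJ)/def2-SVP. The members are compared by their boat transition states, and the chair ones are left out.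

In the gas phase, the methoxymethyl member has a barrier of 26.7 kcal/mol and the 2-furyl member one of 24.3 kcal/mol: the two lie 2.4 kcal/mol apart, and the 2-furyl member has the lower barrier.

In a conductor-like polarizable continuum model of acetonitrile the barrier is 25.1 kcal/mol for the methoxymethyl member and 22.7 kcal/mol for the 2-furyl member; the gap is 2.4 kcal/mol, and the lower barrier is the 2-furyl member's.

Between the gas phase and the conductor-like model of acetonitrile the two barriers move by -1.6 kcal/mol (the methoxymethyl member) and -1.6 kcal/mol (the 2-furyl member): taken as the 2-furyl member's barrier less the methoxymethyl member's, the gap is -2.4 kcal/mol before the change and after, the same to the tenth.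

With 143 pairs of 121 reactions of this class counted, a barrier's move has a median size of 1.6 kcal/mol, a gap's move one of 0.5 kcal/mol, and eight of ten gaps move by no more than 1.3 kcal/mol; where the gap is called in the gas phase, in 79 pairs, the order holds in the conductor-like model of acetonitrile in 53, turns in none and is too close to call in 26; the count takes in this pair too.

Where a further pair of the class comes in, take the gap in the gas phase as the estimate of the gap in the conductor-like model of acetonitrile, usually to within 1.3 kcal/mol; a single barrier is another matter: its median move, 1.6 kcal/mol, is at least twice the gap's, 0.5 kcal/mol; how true the continuum model is lies outside these numbers.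

The gap of this pair moves by 0.0 kcal/mol, which lies within the 1.3 kcal/mol that covers eight cases of ten; and the order stands: the lower barrier is the 2-furyl member's in the gas phase and in the conductor-like model of acetonitrile.

How often such an estimate holds was counted on some computed cases of the class; for further cases it may hold less often.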